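Which bonds have to be made and broken between the labelled atoms of `[CH2:4]=[S+:8][O-:5].O=C(C1CC1)[CH:1]=[CH2:9]>>O=C(C1CC1)[C@H:1]1[CH2:4][S:8][O:5][CH2:9]1`? The step drawn here, read from left to right, is a 1,3-dipolar cycloaddition of a sulfine (a thiocarbonyl oxide) to an alkene.

Take the molecules one at a time. On the left you have the sulfine, `[CH2:4]=[S+:8][O-:5]`: a methylene carbon, C4, doubly bonded to the sulfur S8, and S8 bonded in turn to the oxygen O5. As drawn, S8 carries the formal positive charge and O5 the formal negative charge. Its partner is `[CH2:9]=[CH:1]C(=O)C1CC1`, a ketone that bears a terminal alkene. What sits at the two alkene carbons? C9 is a bare methylene end with two hydrogens. C1 bears one hydrogen and the carbonyl carbon of the ketone, and that carbonyl carbon carries a cyclopropyl group.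

Now the changes. Which bonds are new? C4-C1 forms, joining the carbon end of the sulfine to the substituted alkene carbon, and O5-C9 forms, joining the oxygen end to the methylene end. Does anything break outright? Nothing does. C4-S8 drops to a single bond, and C1-C9 drops to a single bond. S8-O5 is drawn as a single bond on both sides of the arrow.

The transition state of this step is exo, with the ketone's carbonyl group s-trans to the reacting C1-C9 double bond, and at that saddle point the reacting atoms form a ring of five atoms.

What do you get? The product is `O=C(C1CC1)[C@@H:1]1[CH2:9][O:5][S:8][CH2:4]1`, with a new five-membered ring of C1, C4, S8, O5 and C9, in which sulfur and oxygen are neighbours. The formal charges are gone, and S8 now bears C4 and O5. C1 keeps its hydrogen and the cyclopropyl ketone group, and it is drawn as a stereocentre.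

Gas phase, electronic energies, barriers from the separated molecules; the geometries come from B3LYP-D3(BJ)/def2-SVP. Between M06-2X/def2-TZVP and ωB97M-V/def2-TZVP this step's barrier moves by +0.9 kcal/mol: from 17.8 kcal/mol to 18.7 kcal/mol. Among the 423 steps of its class computed alike the median move is +0.3 kcal/mol; between -0.3 kcal/mol and +0.8 kcal/mol lie eight of ten: this step lies over the upper end of that span. A small median move, +0.3 kcal/mol: on a next step of this class computed alike allow for 0.6 kcal/mol around the barrier at M06-2X/def2-TZVP with the median added: so near the sum came to the barrier at ωB97M-V/def2-TZVP in eight of ten or more of these steps. Held against this step: the sum, 18.1 kcal/mol, lies 0.6 kcal/mol from the barrier at ωB97M-V/def2-TZVP, 18.7 kcal/mol: inside the allowance.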